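A chemist making these rings reads the drawing ahead of any number. The phenyl case is `c1ccc([CH:1]=[N+:3]=[N-:7])cc1.N#CC[C:5]#[CH:2]>>N#CC[C:5]1=[CH:2][N:7]=[N:3][C@H:1]1c1ccccc1`, built from the diazo compound `[N-:7]=[N+:3]=[CH:1]c1ccccc1` and the alkyne `[CH:2]#[C:5]CC#N`. In the diazo compound the carbon end, C1, carries a phenyl ring and a hydrogen, N3 is the middle nitrogen, and N7 is the terminal nitrogen. On the alkyne, C2 carries a hydrogen and C5 carries a cyanomethyl group. The hydrogen member starts from `[CH2:1]=[N+:3]=[N-:7]` and the same alkyne, with a second hydrogen on C1 in place of the phenyl ring.

Two bonds form, C1-C5 and N7-C2, and a ring of five atoms closes: C1, C5, C2, N7 and N3. C1-N3 drops to a single bond, and C5-C2 ends up as a double bond. The group that was changed sits directly on C1, an atom that takes on a new bond. N7, the other diazo atom that takes on a new bond, lies at the opposite end of the diazo unit, with N3 between it and C1.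

Swapping hydrogen for phenyl at that carbon raises plain questions. How high is the barrier in each case? Does the new bond at C1 look different at the transition state? What about N7-C2 at the other end, and what about the charge on C1 itself?

Energies come next, and what follows is electronic energy at ωB97M-V/def2-TZVP on geometries from B3LYP-D3(BJ)/def2-SVP in the gas phase, with each barrier counted from the separated molecules, wherever nothing else is named. Across the calculated pair, from the hydrogen member to the phenyl member the barrier in electronic energy above the separated molecules at ωB97M-V/def2-TZVP//B3LYP-D3(BJ)/def2-SVP in the gas phase goes down by 2.3 kcal/mol, from 14.8 kcal/mol to 12.5 kcal/mol.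

For the transition states, by bond order is meant the Wiberg bond order in the IAO basis, by charge the IAO charge, at B3LYP-D3(BJ)/def2-SVP. Take the bond on the carbon that carries the change. The phenyl member shows 2.26 Å for C1-C5 and 2.25 Å for N7-C2 at the transition state of the phenyl member, and the hydrogen member shows 2.24 Å for C1-C5 and 2.33 Å for N7-C2 at the transition state of the hydrogen member. Across the pair, the two members are about the same in the C1-C5 distance, the charge on N7, the charge on C5 and the charge on C2, all at the transition state.

Now the other new bond, at the nitrogen end. In the optimised structures, N7-C2 at the transition state of the phenyl member, 2.25 Å, is shorter than that bond at the transition state of the hydrogen member, 2.33 Å. What charge does C1 carry? In the computed structures, the charge on C1 at the transition state of the hydrogen member, -0.30 e, is more negative than that at the transition state of the phenyl member, -0.13 e. As for where each transition state stands on the path, the transition state is early in both members.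

The ring products come next. With the ring closed, the reaction energy in electronic energy between the separate, relaxed molecules of the two sides at ωB97M-V/def2-TZVP//B3LYP-D3(BJ)/def2-SVP in the gas phase for the phenyl member, -55.5 kcal/mol, is higher than that for the hydrogen member, -57.9 kcal/mol. A second pair of barriers comes with the geometries, where the barrier in electronic energy above the separated molecules at B3LYP-D3(BJ)/def2-SVP in the gas phase for the phenyl member, 9.0 kcal/mol, is lower than that for the hydrogen member, 11.5 kcal/mol.

Does the barrier go along with the N7-C2 distance at the transition state?

In this pair the lower barrier in electronic energy above the separated molecules at ωB97M-V/def2-TZVP//B3LYP-D3(BJ)/def2-SVP in the gas phase goes with the shorter N7-C2 distance at the transition state.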